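`COC(=O)[N-:8]/[N+:1](C)=[N:7]/C.N#CC[CH:3]=[CH2:4]>>COC(=O)[N:8]1[N:1](C)[N:7](C)[C@@H:3](CC#N)[CH2:4]1`

`C/[N:7]=[N+:1](\C)[N-:8]C(=O)C(F)(F)F.N#CC[CH:3]=[CH2:4]>>C[N:7]1[N:1](C)[N:8](C(=O)C(F)(F)F)[CH2:4][C@H:3]1CC#N`

Taken from left to right as drawn, the one reaction is a 1,3-dipolar cycloaddition of an azimine to an alkene and so is the other.

One group differs between the two structures: on N8 the methoxycarbonyl member carries a methoxycarbonyl group, the trifluoroacetyl member a trifluoroacetyl group.

Left-hand side of each reaction: two molecules. One is the azimine, an open chain of N8, N1 and N7, with a formal negative charge on N8, a formal positive charge on N1, a double bond N7-N1, and a methyl group on each of N1 and N7. The other, in both members, is an alkene with a double bond C3-C4; C3 bears a cyanomethyl group and C4 is a methylene end.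

Right-hand side of each reaction: one molecule with a five-membered ring and no formal charges. Its ring atoms, in sequence, are N8, N1, N7, C3 and C4.

Two bonds form in both members: N7-C3 and N8-C4. N7-N1 drops to a single bond, and so does C3-C4. No pair of bonded atoms comes apart altogether.

The changed group stands directly on N8, an atom with a new bond, on both sides of the reaction: at the negatively charged end of the chain on the left, on a ring nitrogen on the right. Its carbonyl carbon is the atom bonded to N8. On that carbon the methoxycarbonyl member has a methoxy group and the trifluoroacetyl member a trifluoromethyl group, each starting two bonds from N8.

One definition serves both members: right-hand side less left-hand side, taken between the separate, relaxed molecules of the two sides; the reaction energies compared come from the single level B3LYP-D3(BJ)/def2-SVP, for the gas phase; the same structures, optimised at B3LYP-D3(BJ)/def2-SVP, are used for both kinds of energy, and the harmonic frequencies come from that level; a difference of 1.0 kcal/mol or less is too close to call; above that, the lower reaction energy is the more negative or less positive one; in the zero-point-corrected energy each molecule's electronic energy is raised by the zero-point energy of its harmonic vibrations.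

In electronic energy the methoxycarbonyl member shows a reaction energy of -44.9 kcal/mol, the trifluoroacetyl member one of -46.9 kcal/mol; the two differ by 2.0 kcal/mol, with the trifluoroacetyl member the lower.

For the reaction energy in the zero-point-corrected energy the calculation returns -40.2 kcal/mol for the methoxycarbonyl member and -41.9 kcal/mol for the trifluoroacetyl member; the trifluoroacetyl member's reaction energy is the lower of the two, by 1.7 kcal/mol.

The difference, the trifluoroacetyl member's reaction energy less the methoxycarbonyl member's, is itself a reaction energy: that of a formal exchange, the trifluoroacetyl member's reaction run forwards and the methoxycarbonyl member's run backwards.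

Between electronic energy and the zero-point-corrected energy the shifts in reaction energy are +4.7 kcal/mol for the methoxycarbonyl member, +5.0 kcal/mol for the trifluoroacetyl member; that takes the difference from -2.0 kcal/mol to -1.7 kcal/mol: a change of 0.3 kcal/mol.

Within the class (289 counted pairs from 214 reactions), a reaction energy shifts by 4.7 kcal/mol in the median, a difference by 0.2 kcal/mol (sizes only); eight in ten differences change by 0.5 kcal/mol at most; a lower member can be named in electronic energy in 224 pairs: in the zero-point-corrected energy the same member is lower in 217, the other in none, and the call is too close in 7; that count includes this pair.

Given a further pair from this class, the difference in electronic energy is kept as the estimate in the zero-point-corrected energy, with 0.5 kcal/mol either way covering eight cases out of ten; the lower member stays the lower in 217 of 224 pairs that can be ranked; one reaction energy alone shifts by 4.7 kcal/mol in the median, at least double the 0.2 kcal/mol of a difference; whether the harmonic treatment is right in itself, these counts do not say.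

In this pair the difference changes by 0.3 kcal/mol, within the rule's 0.5 kcal/mol; the trifluoroacetyl member stays the lower member, in electronic energy and in the zero-point-corrected energy.

How often such an estimate holds was counted on some computed cases of the class; for further cases it may hold less often.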